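`F/[CH:9]=[CH:1]/[CH:6]=[CH2:3].CCC[CH:2]=[O:8]`

Start with what you can see in the drawing. C9, at one end of the diene, carries a fluorine, and C3, at the other end, is a plain methylene. C2 is the carbonyl carbon of the aldehyde and bears a propyl group, and O8 is the carbonyl oxygen. What happens to them? Here is the reaction as drawn: `F/[CH:9]=[CH:1]/[CH:6]=[CH2:3].CCC[CH:2]=[O:8]>>CCC[C@H:2]1[CH2:3][CH:6]=[CH:1][C@H:9](F)[O:8]1`. As drawn, from left to right, this step is a hetero-Diels-Alder reaction of a diene with a heterodienophile. Two bonds form, C3-C2 and C9-O8, so a ring of six atoms closes. C2-O8 drops to a single bond, C3-C6 and C1-C9 drop to single bonds, and C6-C1 rises to a double bond.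

What could you foresee from the structures alone? The forecaster reasoned that a carbonyl group makes a poor dienophile for a simple diene. It thought the barrier should lie clearly above that of an all-carbon case. The forecaster thought the fluorine on C9 would slightly lower the diene's reactivity toward the carbonyl. On the energy of the whole step, the forecaster reasoned that two pi bonds are traded for two sigma bonds. It argued that the carbonyl pi bond lost is a strong one, so the energy released should stay well below an all-carbon case. The forecaster expected the fluorine and the oxygen on C9 to add some extra stabilization of the product.

How high is the barrier, then? First the terms of the count: unless something else is named, barriers are counted from the separated molecules and given in electronic energy, in the gas phase, at ωB97M-V/def2-TZVP//B3LYP-D3(BJ)/def2-SVP. On those terms the calculation arrives at a 24.4 kcal/mol barrier at ωB97M-V/def2-TZVP//B3LYP-D3(BJ)/def2-SVP in the gas phase, in electronic energy, above the separated molecules. The blind forecast of 31.0 kcal/mol for the barrier in electronic energy above the separated molecules at ωB97M-V/def2-TZVP//B3LYP-D3(BJ)/def2-SVP in the gas phase came out 6.6 kcal/mol too high.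

Where does that count begin? The path also has a minimum at its reactant end, and the same saddle point carries a 25.0 kcal/mol barrier at ωB97M-V/def2-TZVP//B3LYP-D3(BJ)/def2-SVP in the gas phase, in electronic energy, above the complex of the two partners. How far apart do the two zeros lie at the level of the geometries themselves? Counted from the complex of the two partners the barrier in electronic energy at B3LYP-D3(BJ)/def2-SVP in the gas phase is 1.7 kcal/mol higher than counted from the separated molecules. The depth of the complex is no sharp number here: in a double-zeta basis close partners borrow each other's basis functions, and that lowers both the complex and the transition state by a few kcal/mol against the separated molecules.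

Now keep the structures and change the method. One set of structures, the saddle point and the minima on both sides as optimised at B3LYP-D3(BJ)/def2-SVP, gives a barrier in electronic energy above the separated molecules in the gas phase of 19.9 kcal/mol at B3LYP-D3(BJ)/def2-SVP, 18.8 kcal/mol at B3LYP-D3(BJ)/6-31G(d), 22.9 kcal/mol at B3LYP-D3(BJ)/def2-TZVP, 23.4 kcal/mol at ωB97X-D/def2-SVP and 24.4 kcal/mol at ωB97M-V/def2-TZVP. Two of those steps are worth spelling out. With B3LYP-D3(BJ)/def2-SVP as the reference, B3LYP-D3(BJ)/def2-TZVP//B3LYP-D3(BJ)/def2-SVP gives a barrier, counted from the separated molecules, that is 3.0 kcal/mol higher, in electronic energy in the gas phase. Next, with B3LYP-D3(BJ)/def2-SVP as the reference, ωB97X-D/def2-SVP//B3LYP-D3(BJ)/def2-SVP gives a barrier, counted from the separated molecules, that is 3.5 kcal/mol higher, in electronic energy in the gas phase.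

And what does a continuum solvent do to the barrier? At B3LYP-D3(BJ)/def2-SVP, in electronic energy, a conductor-like polarizable continuum model of acetonitrile in place of the gas phase raises the barrier, counted from the separated molecules, by 1.3 kcal/mol. Next, at B3LYP-D3(BJ)/def2-SVP, in electronic energy, the SMD (solvation model based on density) continuum model of acetonitrile in place of the gas phase moves the barrier, counted from the separated molecules, by 0.7 kcal/mol: the two values count as about the same. Two further cases remain. At B3LYP-D3(BJ)/def2-SVP, in electronic energy, a conductor-like polarizable continuum model of toluene in place of the gas phase moves the barrier, counted from the separated molecules, by 0.7 kcal/mol: the two values count as about the same. At B3LYP-D3(BJ)/def2-SVP, in electronic energy, the SMD (solvation model based on density) continuum model of toluene in place of the gas phase moves the barrier, counted from the separated molecules, by 0.5 kcal/mol: the two values count as about the same.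

Where does the step lead? The path has a reaction energy of -35.7 kcal/mol at ωB97M-V/def2-TZVP//B3LYP-D3(BJ)/def2-SVP in the gas phase, in electronic energy, between the minima at the two ends of the path. The geometry level gives a reaction energy of -32.4 kcal/mol at B3LYP-D3(BJ)/def2-SVP in the gas phase, in electronic energy, between the minima at the two ends of the path. The separate molecules give a reaction energy of -36.2 kcal/mol at ωB97M-V/def2-TZVP//B3LYP-D3(BJ)/def2-SVP in the gas phase, in electronic energy, between the separate, relaxed molecules of the two sides. The blind forecast of -22.0 kcal/mol for the reaction energy in electronic energy between the separate, relaxed molecules of the two sides at ωB97M-V/def2-TZVP//B3LYP-D3(BJ)/def2-SVP in the gas phase came out 14.2 kcal/mol too high.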